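Let us look at what sits on the reacting atoms. In the diene `FC(F)(F)[C:5]([CH:3]=[CH2:4])=[CH2:1]`, the trifluoromethyl group stands on C5, next to the methylene end C1, and the other end, C4, carries only its hydrogens. In the aldehyde `CN(C)C(=O)C[CH:8]=[O:9]`, C8 bears a methylene, and that methylene bears the dimethylcarbamoyl group. In the partner `Fc1ccc(C[CH:8]=[O:9])cc1`, the same methylene bears a 4-fluorophenyl group. That group is the one change between our two reactions, and it sits one atom away from C8, on an atom that gains no new bond.

Two bonds form, C1-C8 and C4-O9, as the board shows for the first member: `FC(F)(F)[C:5]([CH:3]=[CH2:4])=[CH2:1].CN(C)C(=O)C[CH:8]=[O:9]>>CN(C)C(=O)C[C@@H:8]1[CH2:1][C:5](C(F)(F)F)=[CH:3][CH2:4][O:9]1`. In the product C8-O9 drops to a single bond, C1-C5 drops to a single bond, C3-C4 drops to a single bond, and C5-C3 rises to a double bond.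

What should the change do? The forecaster reasoned that the amide carbonyl would pull density away from C8 and lower the energy of the aldehyde's acceptor orbital. The forecaster argued that the amide oxygen could offer the diene hydrogens an electrostatic contact that the aryl ring could not match. The forecaster reasoned that dispersion from the aryl ring would offset part of this. The forecaster expected the dimethylcarbamoyl member to have the lower barrier, and it guessed a definite size for the gap.

Unless something else is named, an energy here is an electronic energy at ωB97M-V/def2-TZVP on geometries from B3LYP-D3(BJ)/def2-SVP in the gas phase and a barrier is counted from the separated molecules. On the order of the pair, the blind forecast that the dimethylcarbamoyl member would have the lower barrier holds: the barrier in electronic energy above the separated molecules at ωB97M-V/def2-TZVP//B3LYP-D3(BJ)/def2-SVP in the gas phase for the 4-fluorophenyl member, 23.8 kcal/mol, is higher than that for the dimethylcarbamoyl member, 21.7 kcal/mol. The blind forecast of 1.5 kcal/mol for the gap by which the dimethylcarbamoyl member would lie below the other, both barriers taken in electronic energy above the separated molecules at ωB97M-V/def2-TZVP//B3LYP-D3(BJ)/def2-SVP in the gas phase, came out 0.6 kcal/mol too small, which counts as a hit. Read from one member to the other, the barrier in electronic energy above the separated molecules at ωB97M-V/def2-TZVP//B3LYP-D3(BJ)/def2-SVP in the gas phase of the 4-fluorophenyl member lies 2.1 kcal/mol above that of the dimethylcarbamoyl member.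

Now we turn to the two transition states. The changed group hangs on the methylene at C8. Our questions go to C1-C8, then to C4-O9, then to the charges on the four atoms that take new bonds. The bond orders are of Wiberg's kind, in the IAO basis and the charges are IAO charges, at B3LYP-D3(BJ)/def2-SVP. The two members are about the same in the C1-C8 distance, the C4-O9 distance, the charge on C1, the charge on C4, the charge on C8 and the charge on O9, all at the transition state.

Where does each saddle point sit on its path? In the calculation, the transition state is central in both members. And where does each path end? Here the reaction energy in electronic energy between the separate, relaxed molecules of the two sides at ωB97M-V/def2-TZVP//B3LYP-D3(BJ)/def2-SVP in the gas phase for the dimethylcarbamoyl member, -32.2 kcal/mol, and that for the 4-fluorophenyl member, -32.0 kcal/mol, are about the same.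

We close with a second pair of barriers, where the barrier in electronic energy above the separated molecules at B3LYP-D3(BJ)/def2-SVP in the gas phase for the dimethylcarbamoyl member, 15.2 kcal/mol, is lower than that for the 4-fluorophenyl member, 16.7 kcal/mol.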